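`CSc1c[c:10]([O:4][CH2:8][CH:9]=[CH2:5])[cH:3][cH:7][cH:2]1`

C3-C5 forms and O4-C8 breaks in `CSc1c[c:10]([O:4][CH2:8][CH:9]=[CH2:5])[cH:3][cH:7][cH:2]1>>CSC1=C[C:10](=[O:4])[C@H:3]([CH2:5][CH:9]=[CH2:8])[CH:7]=[CH:2]1`. As drawn, from left to right, this step is a Claisen-type [3,3]-sigmatropic rearrangement of an allyl vinyl or allyl aryl ether, sulfide or amine. The reactant is an aryl allyl ether. Its benzene ring carries the allyloxy group at C10 and a methylthio group two ring positions round from C10, on the carbon opposite C3. O4 joins C10 to the methylene carbon C8, and the chain runs on to C9 and the terminal methylene carbon C5, with a double bond between C9 and C5. C3 is a ring carbon bearing hydrogen, with C10 and C7 as its ring neighbours. The product is a ketone in a six-membered carbon ring, and the benzene ring is gone. C10-O4 rises to a double bond. C3 is now a saturated stereocentre carrying its hydrogen and, through C5, the new allyl group. C3-C10 and C3-C7 are single bonds on this side, and C7-C2 is a double bond. Another ring double bond joins the sulfur-bearing carbon to its neighbour on the way to C10. In the side chain, C9-C5 drops to a single bond and C8-C9 rises to a double bond, with C8 as the terminal methylene carbon. A reaction energy is the difference between the reactant and the product, each at its lowest located minimum; only the level of the energy changes: the geometries are those of B3LYP-D3(BJ)/def2-SVP; all energies are electronic energies in the gas phase. This step's reaction energy reads 8.6 kcal/mol at M06-2X/def2-TZVP and 5.4 kcal/mol at ωB97M-V/def2-TZVP: the reaction energy shifts by -3.2 kcal/mol. Over 2,197 counted steps of this class, the shift has its median at -2.6 kcal/mol; -3.4 kcal/mol to -1.4 kcal/mol holds eight of ten; this step is among those counted and lies inside that span. For a further step in this class, the class's rule gives its reaction energy at ωB97M-V/def2-TZVP as the one at M06-2X/def2-TZVP less 2.6 kcal/mol, give or take 1.2 kcal/mol, as far as that span reaches from the median; the margin tells how well the one level can stand in for the other in this class, not how accurate either is. Applied to this step, the rule turns 8.6 kcal/mol into 6.0 kcal/mol (less 2.6 kcal/mol), against 5.4 kcal/mol at ωB97M-V/def2-TZVP; 0.6 kcal/mol apart, inside the margin.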